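`O=C1CC[N+:2](=[CH2:1])[N-:8]1.CC(=O)O[CH:3]=[CH2:9]`

The bonds we have to make are C1-C3 and N8-C9, in the step we put on the board as `O=C1CC[N+:2](=[CH2:1])[N-:8]1.CC(=O)O[CH:3]=[CH2:9]>>CC(=O)O[C@@H:3]1[CH2:1][N:2]2CCC(=O)[N:8]2[CH2:9]1`. Let us read it slowly. On the left, C1 is a methylene end on N2, drawn with a double bond to that positively charged nitrogen. N8 is the negatively charged ring nitrogen next to N2, and the carbonyl carbon of the ring is its other neighbour. On the right, C3 carries the acetoxy oxygen and C9 is the terminal methylene of the alkene. As the two new bonds form, C1-N2 drops to a single bond, and C3-C9 drops to a single bond too. The atoms C1, N2, N8, C9 and C3 then make up a new ring, which shares both nitrogens with the ring already there. The step drawn here, read from left to right, is a 1,3-dipolar cycloaddition of an azomethine imine to an alkene.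

Now we turn to the energies. We have one set of structures: the exo saddle point and the minima on both sides, optimised at B3LYP-D3(BJ)/def2-SVP in the gas phase. Every other level we look at is a single point on those structures. How high is the barrier at each level? How far apart do the numbers stand from one level to the next? And what becomes of the reaction energy? What follows is electronic energy at B3LYP-D3(BJ)/def2-SVP in the gas phase, with each barrier counted from the separated molecules, wherever nothing else is named.

We go through the three other levels in turn, keeping the two levels that share a functional side by side. To begin, going from B3LYP-D3(BJ)/def2-SVP to PBE0-D3(BJ)/def2-TZVP//B3LYP-D3(BJ)/def2-SVP, in electronic energy in the gas phase, raises the barrier, counted from the separated molecules, by 2.0 kcal/mol. Next in the row, going from B3LYP-D3(BJ)/def2-SVP to ωB97X-D/6-311+G(d,p)//B3LYP-D3(BJ)/def2-SVP, in electronic energy in the gas phase, raises the barrier, counted from the separated molecules, by 3.9 kcal/mol. And for the last of the three, going from B3LYP-D3(BJ)/def2-SVP to ωB97X-D/def2-TZVP//B3LYP-D3(BJ)/def2-SVP, in electronic energy in the gas phase, raises the barrier, counted from the separated molecules, by 6.2 kcal/mol.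

Now we write up the barriers themselves, in that same order, with the level of the structures at the head of the row. At the head stands a 6.8 kcal/mol barrier at B3LYP-D3(BJ)/def2-SVP in the gas phase, in electronic energy, above the separated molecules. Beside it we write an 8.8 kcal/mol barrier at PBE0-D3(BJ)/def2-TZVP//B3LYP-D3(BJ)/def2-SVP in the gas phase, in electronic energy, above the separated molecules. Next comes a 10.7 kcal/mol barrier at ωB97X-D/6-311+G(d,p)//B3LYP-D3(BJ)/def2-SVP in the gas phase, in electronic energy, above the separated molecules. The row closes with a 13.0 kcal/mol barrier at ωB97X-D/def2-TZVP//B3LYP-D3(BJ)/def2-SVP in the gas phase, in electronic energy, above the separated molecules.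

The reaction energies get a row of their own, in the same order. We open it with a -41.9 kcal/mol reaction energy at B3LYP-D3(BJ)/def2-SVP in the gas phase, in electronic energy, between the separate, relaxed molecules of the two sides. The second entry is a -44.5 kcal/mol reaction energy at PBE0-D3(BJ)/def2-TZVP//B3LYP-D3(BJ)/def2-SVP in the gas phase, in electronic energy, between the separate, relaxed molecules of the two sides. The third entry is a -45.8 kcal/mol reaction energy at ωB97X-D/6-311+G(d,p)//B3LYP-D3(BJ)/def2-SVP in the gas phase, in electronic energy, between the separate, relaxed molecules of the two sides. At the end of the board we have a -43.1 kcal/mol reaction energy at ωB97X-D/def2-TZVP//B3LYP-D3(BJ)/def2-SVP in the gas phase, in electronic energy, between the separate, relaxed molecules of the two sides.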